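Notes on a substituted four-membered lactone. Start with the drawing: `CC(=O)OC[C@@:8]1(C(F)(F)F)[CH2:5][C:3](=O)[O:6]1`. The ring has four atoms, C8, C5, C3 and O6. C8 is quaternary and bonded to the ring oxygen O6, and besides its two ring bonds it bears a trifluoromethyl group and an acetoxymethyl group. C5 is a plain methylene between C8 and C3. C3 is the carbonyl carbon of the lactone, bonded to O6 on the other side. The ring can fall apart in two ways, each along a pair of opposite ring bonds.

One way out is this: `CC(=O)OC[C@@:8]1(C(F)(F)F)[CH2:5][C:3](=O)[O:6]1>>CC(=O)OC[C:8](C(F)(F)F)=[CH2:5].O=[C:3]=[O:6]`. Here C5-C3 breaks and C8-O6 breaks, while C5-C8 rises to a double bond in the alkene and O6-C3 rises to a double bond in carbon dioxide. The other way out is this: `CC(=O)OC[C@:8]1(C(F)(F)F)[CH2:5][C:3](=O)[O:6]1>>CC(=O)OC[C:8](C(F)(F)F)=[O:6].O=[C:3]=[CH2:5]`. Here C5-C8 breaks and O6-C3 breaks, while C5-C3 rises to a double bond in the ketene and C8-O6 rises to a double bond in the ketone. The same four ring bonds are involved in both, with their roles swapped. The lactones drawn for the two paths are mirror images, but either enantiomer can take either path.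

The forecaster reasoned that the trifluoromethyl group would work against positive charge at C8 on the carbon dioxide route. The forecaster argued that the stabilization gained as carbon dioxide forms would still keep that route accessible. The forecaster expected a high-energy cumulene and a destabilized ketone as the fragments of the other route. The forecaster reasoned that the new double bond at C8 would have to form right beside the trifluoromethyl group, and that the ketene would offer none of the pull of carbon dioxide. The forecaster expected that the loss of carbon dioxide path would have the lower barrier, and it guessed a figure for the gap.

Unless something else is named, an energy here is an electronic energy at ωB97M-V/def2-TZVP on geometries from B3LYP-D3(BJ)/def2-SVP in the gas phase, and a barrier is counted from the reactant at its lowest located minimum. On the two barriers, the blind forecast that the loss of carbon dioxide path would have the lower barrier holds: the barrier in electronic energy above the reactant at its lowest located minimum at ωB97M-V/def2-TZVP//B3LYP-D3(BJ)/def2-SVP in the gas phase on the loss of carbon dioxide path, 46.7 kcal/mol, is lower than that on the loss of a ketene path, 54.3 kcal/mol. The blind forecast of 10.0 kcal/mol for the gap by which the loss of carbon dioxide path would lie below the other, both barriers taken in electronic energy above the reactant at its lowest located minimum at ωB97M-V/def2-TZVP//B3LYP-D3(BJ)/def2-SVP in the gas phase, came out 2.4 kcal/mol too large.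

Now the saddle points themselves. By bond order is meant the Wiberg bond order in the IAO basis, by charge the IAO charge, at B3LYP-D3(BJ)/def2-SVP. For the fragmentation that releases carbon dioxide, on average the two breaking bonds stand at 61% of their change in bond order at the transition state of the loss of carbon dioxide path. Of the two bonds, C8-O6 is further along than C5-C3 at the transition state of the loss of carbon dioxide path. That geometry has a synchronicity of 0.74 at the transition state of the loss of carbon dioxide path. Turning to the other fragmentation, on average the two breaking bonds stand at 63% of their change in bond order at the transition state of the loss of a ketene path. At the transition state of the loss of a ketene path, C5-C8 is less advanced than O6-C3. That saddle point has a synchronicity of 0.68 at the transition state of the loss of a ketene path. Side by side, the mean share of their change in bond order that the two breaking bonds have made at the transition state of the loss of a ketene path, 63%, and that at the transition state of the loss of carbon dioxide path, 61%, are about the same. As for position along the path, the transition state is late in both paths.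

Back to the energies. Setting the two paths against each other, the barrier in electronic energy above the reactant at its lowest located minimum at ωB97M-V/def2-TZVP//B3LYP-D3(BJ)/def2-SVP in the gas phase of the loss of carbon dioxide path lies 7.6 kcal/mol below that of the loss of a ketene path. In the calculation, the loss of carbon dioxide path is favoured over the loss of a ketene path, of the paths computed. Next come the two fragment pairs: the reaction energy in electronic energy between the separate, relaxed molecules of the two sides at ωB97M-V/def2-TZVP//B3LYP-D3(BJ)/def2-SVP in the gas phase on the loss of a ketene path, 36.0 kcal/mol, is higher than that on the loss of carbon dioxide path, -8.4 kcal/mol. For comparison, the barrier in electronic energy above the reactant at its lowest located minimum at B3LYP-D3(BJ)/def2-SVP in the gas phase on the loss of a ketene path, 54.5 kcal/mol, is higher than that on the loss of carbon dioxide path, 42.1 kcal/mol.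

Last, the four ring atoms at the two saddle points, one at a time. Starting at the methylene carbon, the charge on C5 at the transition state of the loss of a ketene path, -0.41 e, is more negative than that at the transition state of the loss of carbon dioxide path, -0.38 e. At the carbonyl carbon, the charge on C3 at the transition state of the loss of a ketene path, 0.57 e, is more negative than that at the transition state of the loss of carbon dioxide path, 0.60 e. At the ring oxygen, the charge on O6 at the transition state of the loss of carbon dioxide path, -0.50 e, is more positive than that at the transition state of the loss of a ketene path, -0.60 e. At the quaternary carbon, the charge on C8 at the transition state of the loss of carbon dioxide path, 0.18 e, is more negative than that at the transition state of the loss of a ketene path, 0.28 e.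

Does the charge on C8 at the transition state go along with the barrier?

In this pair the lower barrier in electronic energy above the reactant at its lowest located minimum at ωB97M-V/def2-TZVP//B3LYP-D3(BJ)/def2-SVP in the gas phase goes with the less positive charge on C8 at the transition state.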